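The bonds to be made and broken are named by the atom labels of the reaction `C[C@@H:8]1[CH:4]=[C:3](c2cc(F)cc(F)c2)[CH2:7][C:2]1=[O:5]>>C/[CH:8]=[CH:4]\[C:3](c1cc(F)cc(F)c1)=[CH2:7].[C-:2]#[O+:5]`. The step drawn here, read from left to right, is a cheletropic loss of carbon monoxide from a cyclic ketone to a diene. The reactant `C[C@@H:8]1[CH:4]=[C:3](c2cc(F)cc(F)c2)[CH2:7][C:2]1=[O:5]` is a five-membered cyclic ketone with a carbon-carbon double bond in the ring, and its ring runs through C2, C8, C4, C3 and C7 and back to C2. C2 is the carbonyl carbon, double-bonded to O5 and attached to the ring atoms C8 and C7. Its two links to the ring, C8-C2 and C7-C2, are the bonds that break. The two neighbours of C2 differ: C8 is a stereocentre bearing one hydrogen and a methyl group, whereas C7 is a methylene carbon bearing two hydrogens. C4 bears one hydrogen and is double-bonded to C3. C3 bears a phenyl ring with two fluorine atoms, each meta to the ring carbon attached to C3. The loss of C2 and O5 opens the ring and leaves a chain of four carbons, C8, C4, C3 and C7, with every hydrogen in its place. In the open-chain product `[CH2:7]=[C:3](/[CH:4]=[CH:8]\C)c1cc(F)cc(F)c1`, C8-C4 rises to a double bond, C3-C7 rises to a double bond and C4-C3 drops to a single bond. C8 is now an alkene carbon, drawn with its methyl group cis to C3 across C8-C4, and C7 is a methylene end. The second product `[C-:2]#[O+:5]` is carbon monoxide, in which C2 and O5 are joined by a triple bond, with a formal negative charge on C2 and a formal positive charge on O5. Barriers from the reactant at its lowest located minimum, in electronic energy, in the gas phase, on geometries optimised at B3LYP-D3(BJ)/def2-SVP. At B3LYP/def2-SVP this step's barrier is 59.4 kcal/mol, at B3LYP-D3(BJ)/def2-SVP 57.9 kcal/mol: a move by -1.5 kcal/mol. For that change the class's median is -1.1 kcal/mol over 378 steps computed alike; eight of ten lie between -1.8 kcal/mol and -0.6 kcal/mol; this step lies inside that span. A next step of this class computed alike: its barrier at B3LYP/def2-SVP plus the class's median, give or take 0.7 kcal/mol, is what to expect at B3LYP-D3(BJ)/def2-SVP: it held in eight of ten or more of these steps. This step's own sum, 58.3 kcal/mol, misses its barrier at B3LYP-D3(BJ)/def2-SVP by 0.4 kcal/mol: within the allowance.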